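Bonds to be made and broken in `C[Se@:9](=[O:6])[C@:8](C)(c1ccccc1)[CH3:7]>>C[Se:9][OH:6].C[C:8](c1ccccc1)=[CH2:7]`: H7-O6 forms, H7-C7 breaks and C8-Se9 breaks. As drawn, from left to right, this step is a selenoxide syn elimination. The starting material is one neutral molecule, with no formal charge drawn on any atom. Its selenium, Se9, carries three groups: a methyl group, O6 through a double bond, and the carbon C8. That selenium is drawn with a defined handedness. C8 carries no hydrogen at all: its four bonds go to Se9, to a phenyl ring and to two methyl groups. One of those methyl groups is labelled C7, and one of its three hydrogens is named H7. Walking along the drawn bonds from the oxygen gives O6, Se9, C8, C7 and H7, and the hydrogen that leaves C7 ends up on O6. The other methyl group on C8, the methyl group on Se9 and the six-membered phenyl ring stand as spectators. No carbon-carbon bond breaks in this step. C7-C8 rises to a double bond, and Se9-O6 drops to a single bond. Two molecules come out of the one. The first is the small selenium compound `C[Se:9][OH:6]`, in which Se9 keeps its methyl group and O6 now bears the former H7. The second is the alkene `[CH2:7]=[C:8](C)c1ccccc1`, alpha-methylstyrene, where C7 is now a methylene end with two hydrogens and C8 bears the phenyl ring and the remaining methyl group. Neither product is drawn with a stereocentre. Both barriers are electronic energies in the gas phase, counted from the reactant at its lowest located minimum, on geometries from B3LYP-D3(BJ)/def2-SVP. At B3LYP/def2-SVP this step's barrier is 13.5 kcal/mol, at B3LYP-D3(BJ)/def2-SVP 15.1 kcal/mol: a move by +1.6 kcal/mol. Eight of ten of the 57 steps of its class computed alike show a move between +0.1 kcal/mol and +1.3 kcal/mol, with a median of +0.7 kcal/mol: this step lies over the upper end of that span. In eight of ten or more of these steps the class's median, added to the barrier at B3LYP/def2-SVP, gave the barrier at B3LYP-D3(BJ)/def2-SVP to within 0.6 kcal/mol: on a next step of the class computed alike allow for that much. For this step the sum did not come within the allowance: 14.2 kcal/mol, 0.9 kcal/mol from its barrier at B3LYP-D3(BJ)/def2-SVP; taken as it is, the barrier at B3LYP/def2-SVP misses that at B3LYP-D3(BJ)/def2-SVP by 1.6 kcal/mol; this step is one of the 57 steps counted. This step's barrier is better taken from ωB97M-V/def2-TZVP, which on the same geometries gives 25.0 kcal/mol.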